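`CC(C)(C)[C:7]1=[C:3](c2ncco2)[C:6](=[O:4])[C:8](=[O:10])[O:1]1`

O1-C8 and C8-C6 are the two bonds that have to break in `CC(C)(C)[C:7]1=[C:3](c2ncco2)[C:6](=[O:4])[C:8](=[O:10])[O:1]1>>CC(C)(C)[C:7]([C:3](c1ncco1)=[C:6]=[O:4])=[O:1].[C-:8]#[O+:10]`. As drawn, from left to right, this step is a loss of carbon monoxide from a furan-2,3-dione to an alpha-oxoketene.

What does the starting molecule look like? The reactant `CC(C)(C)[C:7]1=[C:3](c2ncco2)[C:6](=[O:4])[C:8](=[O:10])[O:1]1` holds a ring of five atoms, running O1, C7, C3, C6, C8 and back to O1. C7 and C3 share the ring's double bond. C6 carries O4 and C8 carries O10, each as a carbonyl oxygen, and the two carbonyl carbons stand side by side, joined by C8-C6.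

What leaves the ring? C8 is bonded to O1, to C6 and to O10. Breaking O1-C8 and C8-C6 frees C8 from the ring with O10 still attached, and this pair of atoms departs as `[C-:8]#[O+:10]`, carbon monoxide. C8-O10 rises to a triple bond, drawn with a formal negative charge on C8 and a formal positive charge on O10.

What remains of the ring? The other atoms stay connected as an open chain, O1 on C7, C7 on C3, C3 on C6 and C6 on O4, and this chain is part of `CC(C)(C)[C:7]([C:3](c1ncco1)=[C:6]=[O:4])=[O:1]`. O1-C7 rises to a double bond, which makes C7 a ketone carbon. C3-C7 drops to a single bond. C6-C3 rises to a double bond, and C6-O4 is drawn as a double bond on both sides, so C3, C6 and O4 make up the ketene unit.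

Does any new connection appear between atoms that were unbonded? None does: the step breaks two bonds, and every other change is a change of bond order.

What does the step bear at the reacting atoms? C7 carries a tert-butyl group, joined through its quaternary carbon. C3 carries an oxazole ring, joined through the ring carbon that lies between the ring nitrogen and the ring oxygen. C6 and C8 carry no substituent beyond their oxygens and their neighbours in the ring. In the ketene, the tert-butyl group remains on the ketone carbon C7, and the oxazole ring remains on C3.

At B3LYP-D3(BJ)/def2-SVP in the gas phase: electronic energies, counted from the minimum at the reactant end of the path; a bond's progress is the share made of its change in Wiberg bond order between the path's two ends. This step's barrier is 33.1 kcal/mol and its reaction energy +21.3 kcal/mol. At the saddle point O1-C8 measures 2.14 Å (bond order 0.20) and C8-C6 measures 2.18 Å (bond order 0.28). The 294 steps of its class, computed alike, have a median of 68% for how far the two breaking bonds have come at the saddle point, and eight of ten lie between 66% and 73%; here it is 74% on the mean: this step lies at the upper edge of that span, within a point of its end. These steps split at their median reaction energy, +19.0 kcal/mol: the less uphill half has its saddle points at a median of 67%, the other half at 72%: in this class the bonds have come less far at the saddle points of the less uphill steps; this step is of the more uphill half. Three classes computed alike, in the order of their median reaction energies, each with that median and with the median of how far the bonds have come at its saddle points: a Diels-Alder reaction, 3,859 steps: -34.9 kcal/mol, 35%; a Wolff rearrangement, 96 steps: -23.2 kcal/mol, 40%; this step's class, 294 steps: +19.0 kcal/mol, 68%. Of every 100 steps of this step's class 80 have the bond in O1-C8's place further along at the saddle point, 0 the one in C8-C6's place, and in 20 the two are level or no call can be made; for this step no call can be made. Within 5 points of the median of this step's class: there lie eight of ten or more of its steps, and so much a next step of the class has to allow for; less far the less uphill that next step is. B3LYP-D3(BJ)/def2-SVP puts this step's reaction energy too high: on the same geometries ωB97M-V/def2-TZVP gives +13.7 kcal/mol. At ωB97M-V/def2-TZVP the median reaction energy for this step's class would be about +12 kcal/mol in place of +19.0 kcal/mol. At ωB97M-V/def2-TZVP the median reaction energy for the Wolff rearrangement would be about -33 kcal/mol in place of -23.2 kcal/mol.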